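`C[C:5](C)=[N+:2]=[N-:6].C[C:8](C)=[CH2:1]`

Both members share the diazo partner `C[C:5](C)=[N+:2]=[N-:6]`: two methyl groups on the diazo carbon C5, with N2 and then the terminal N6 beyond it. The alkene has a bare methylene end, C1, doubly bonded to C8. Only the group on C8 varies. The methyl member uses `[CH2:1]=[C:8](C)C`, with two methyl groups on C8, and the acetyl member uses `[CH2:1]=[C:8](C)C(C)=O`, with one methyl and one acetyl group there. The change sits directly on an atom that gains a bond: N6-C8 forms at C8, and C5-C1 forms at the methylene end. C5-N2 and C1-C8 each drop to a single bond, and a ring of five atoms closes.

The forecaster reasoned that the two methyl groups on C5 would make the diazo carbon strongly nucleophilic. It reasoned that the barrier would depend mainly on how low the empty orbital of the alkene lay. The forecaster expected the acetyl group to pull electron density out of the double bond and to lower that empty orbital. It reasoned that the orbital would be concentrated on the methylene carbon C1. The methyl member's alkene would keep a high empty orbital for want of an accepting group. The forecaster judged the difference between the members to be almost purely electronic. The forecaster expected the acetyl member to have the lower barrier, and it guessed a figure for the gap.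

Energies are given in electronic energy at ωB97M-V/def2-TZVP//B3LYP-D3(BJ)/def2-SVP in the gas phase, unless something else is named, and a barrier is counted from the separated molecules. On direction, the blind forecast that the acetyl member would have the lower barrier holds: the barrier in electronic energy above the separated molecules at ωB97M-V/def2-TZVP//B3LYP-D3(BJ)/def2-SVP in the gas phase for the methyl member, 13.6 kcal/mol, is higher than that for the acetyl member, 5.6 kcal/mol. As for the size, the blind forecast of 6.0 kcal/mol for the gap by which the acetyl member would lie below the other, both barriers taken in electronic energy above the separated molecules at ωB97M-V/def2-TZVP//B3LYP-D3(BJ)/def2-SVP in the gas phase, came out 2.0 kcal/mol too small, which counts as a hit.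

In the calculation, the barrier in electronic energy above the separated molecules at ωB97M-V/def2-TZVP//B3LYP-D3(BJ)/def2-SVP in the gas phase of the acetyl member lies 8.0 kcal/mol below that of the methyl member. With the geometry's own functional, the barrier in electronic energy above the separated molecules at B3LYP-D3(BJ)/def2-SVP in the gas phase for the acetyl member, 1.8 kcal/mol, is lower than that for the methyl member, 10.5 kcal/mol.

Now the transition states, bond by bond. Charges are IAO charges and bond orders are Wiberg bond orders in the IAO basis, at B3LYP-D3(BJ)/def2-SVP. Start at the changed carbon: N6-C8 at the transition state of the methyl member, 2.31 Å, is shorter than that bond at the transition state of the acetyl member, 2.46 Å. At the methylene end, the optimised structures give a second contrast: C5-C1 at the transition state of the acetyl member, 2.18 Å, is shorter than that bond at the transition state of the methyl member, 2.26 Å. How evenly do the two bonds close? In the acetyl member, C5-C1 is further along than N6-C8 at the transition state of the acetyl member. Along the path, the transition state is early in both members. The step ends at the ring product, and there the reaction energy in electronic energy between the separate, relaxed molecules of the two sides at ωB97M-V/def2-TZVP//B3LYP-D3(BJ)/def2-SVP in the gas phase for the methyl member, -43.8 kcal/mol, is lower than that for the acetyl member, -42.3 kcal/mol.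

Then the charges on the four atoms that take new bonds. On the diazo partner, the charge on C5 at the transition state of the methyl member, 0.05 e, and that at the transition state of the acetyl member, 0.05 e, are about the same, and the charge on N6 at the transition state of the acetyl member, -0.10 e, is more positive than that at the transition state of the methyl member, -0.13 e. At the atom carrying the change, the charge on C8 at the transition state of the acetyl member, -0.08 e, is more negative than that at the transition state of the methyl member, 0.02 e. That leaves the methylene end: the charge on C1 at the transition state of the acetyl member, -0.26 e, is more positive than that at the transition state of the methyl member, -0.32 e.

Does the charge on C1 go along with the barrier here?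

In this pair the lower barrier in electronic energy above the separated molecules at ωB97M-V/def2-TZVP//B3LYP-D3(BJ)/def2-SVP in the gas phase goes with the less negative charge on C1 at the transition state.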